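The forecaster had the drawn structures, the list of bonds that change, and the method to be used; it had no geometry and no energy. The reactant is `CC(=O)C[C@](C)(O)C=O` and the product is `C[C@]1(O)C[C@@]1(C)OC=O`, and the labelled reaction is `C[C:5](C[C@:3](C)(O)[CH:4]=O)=[O:8]>>C[C@@:5]1([O:8][CH:4]=O)C[C@:3]1(C)O`. Reading the drawings side by side is simple enough. C3 is the carbon that bears a methyl group, a hydroxyl group and the formyl carbon C4. C5 is the ketone carbon, joined to C3 by one methylene group, and O8 is its oxygen. In the product C3-C5 forms, so a three-membered carbon ring closes. C3-C4 breaks, and C4-O8 forms, so the formyl group sits on oxygen as a formate ester. C5-O8 drops to a single bond. The four reacting atoms C3, C4, O8 and C5 make up a ring of four atoms at the transition state.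

From these drawings the forecaster reasoned that the three bond changes would happen in a single cyclic event. It thought that the oxygen on C3 should ease the loss of the formyl carbon. It reasoned that the ketone carbon would take up the new bond from C3 readily, and that O8 would then reach for C4. The forecaster judged that building a small ring from an unstrained reactant should remain costly, so it expected a high barrier. It expected the gain from the ester and the cost of the ring to offset each other, so that the transition state should be central. The breaking bond was expected to be stretched, and the forming carbon-carbon bond was expected to be the longer of the two.

Now the geometry. The saddle point shows C3-C5 at 1.97 Å and C4-O8 at 1.80 Å and C3-C4 at 2.26 Å at the transition state. A word on definitions comes next: charges are IAO charges and bond orders are Wiberg bond orders in the IAO basis, at B3LYP-D3(BJ)/def2-SVP on the data set's geometries. On how far each bond has changed: C3-C5 has made 39% of its change in bond order at the transition state, and C4-O8 has made 40% of its change in bond order. For the bond that breaks, C3-C4 has made 72% of its change in bond order. The ketone bond keeps a bond order of 1.17 for C5-O8. Across the set, on average the three forming and breaking bonds stand at 50% of their change in bond order.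

The question of height remains. For the energies, barriers are counted from the reactant as the data set optimised it on its own; unless something else is named they are given in electronic energy, in the gas phase, at B3LYP-D3/TZVP. The RGD1 data set reports no path followed from this saddle point at a DFT level; it assigned the saddle point to this reaction with a trained classifier; the energies, at B3LYP-D3/TZVP, are the set's own, and the bond orders and charges are ours, at B3LYP-D3(BJ)/def2-SVP on the set's geometries. The calculation gives a barrier of 75.7 kcal/mol in electronic energy at B3LYP-D3/TZVP in the gas phase (above the reactant as the data set optimised it on its own). Between the two sides it gives a reaction energy of 17.3 kcal/mol in electronic energy at B3LYP-D3/TZVP in the gas phase (between the molecules of the two sides, each as the data set optimised it on its own). At this level the calculation puts the product further uphill than the forecaster's expected offset of ester gain and ring cost would imply. For the way back it gives a 58.3 kcal/mol reverse barrier in electronic energy at B3LYP-D3/TZVP in the gas phase (above the product as the data set optimised it on its own).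

The verdicts can be taken item by item. On the barrier: the blind forecast of 52.0 kcal/mol for the barrier in electronic energy at B3LYP-D3/TZVP in the gas phase (above the reactant as the data set optimised it on its own) was 23.7 kcal/mol too low. On the place of the saddle point: the blind forecast that the transition state would be central holds: the saddle point is central. On the ring-closing bond: the blind forecast of 2.15 Å for C3-C5 at the transition state was 0.18 Å too long. On the bond to the formyl carbon: the forecast of 2.05 Å for C3-C4 was 0.21 Å too short.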